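What sits on the reacting atoms of `CO[c:9]1[cH:1][cH:3]c(=O)o[cH:8]1.CS[C:5]#[C:4]C>>CO[C:9]1=[CH:1][C@H:3]2C(=O)O[C@@H:8]1[C:4](C)=[C:5]2SC`? The ring of `CO[c:9]1[cH:1][cH:3]c(=O)o[cH:8]1` holds a single oxygen among its carbons, and C3, C1, C9 and C8 are the ring carbons labelled as reacting atoms. C9 carries a methoxy group, while C1, C3 and C8 each carry one hydrogen. C3 is bonded to the unlabelled ring carbonyl carbon, and C8 is bonded to the ring oxygen. That oxygen is bonded to the carbonyl carbon, which closes the ring. The methoxy-bearing C9 stands directly next to C8.

And the second molecule? In `C[C:4]#[C:5]SC` both carbons of the triple bond are labelled. C5 carries a methylthio group, attached through its sulfur, and C4 carries a methyl group. Apart from each other, each of these two carbons has that one group as its sole neighbour.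

The step drawn here, read from left to right, is a Diels-Alder reaction of a 2-pyrone with an alkyne.

Which atoms join? The product `CO[C:9]1=[CH:1][C@H:3]2C(=O)O[C@@H:8]1[C:4](C)=[C:5]2SC` settles that. Two bonds form, C3-C5 and C8-C4. The new bond C3-C5 links the carbon beside the ring carbonyl to the carbon bearing the methylthio group. The new bond C8-C4 links the carbon beside the ring oxygen to the carbon bearing the methyl group.

What becomes of the bonds already present? Read around the old ring, C1-C9 rises to a double bond, while C3-C1 drops to a single bond and C9-C8 drops to a single bond. C5-C4, a triple bond as drawn, is a double bond in the product. No bond breaks in this step as drawn: every atom keeps the neighbours it had, and C3 and C8 each gain one.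

What does the product carry at these atoms? C3 and C8 are now bridgeheads, each still holding its hydrogen and each drawn with a defined configuration. The ring carbonyl carbon and the ring oxygen now form a bridge of two atoms between them. The methoxy group remains on C9, at one end of the double bond to C1. The methyl group on C4 and the methylthio group on C5 stand at the two ends of the other double bond.

A bond's progress is the share made of its change in Wiberg bond order from end to end of the path; the energies, electronic, in the gas phase, at B3LYP-D3(BJ)/def2-SVP, count from the complex of the two partners. 24.7 kcal/mol is the barrier, -35.1 kcal/mol the reaction energy. The saddle point in numbers: C3-C5 2.50 Å (bond order 0.22) and C8-C4 2.12 Å (bond order 0.38).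

On the mean the two forming bonds have come 31% of their way at the saddle point; the 234 steps of its class computed alike show a median of 33%, eight of ten between 31% and 35%: this step lies at the lower edge of that span, within a point of its end. Up to a reaction energy of -32.0 kcal/mol, their median, these steps make up the more downhill half, with saddle points at a median of 32%; the other half at 34%: in this class the bonds have come less far at the saddle points of the more downhill steps; this step is of the more downhill half. Three classes computed alike, in the order of their median reaction energies, each with that median and with the median of how far the bonds have come at its saddle points: a 1,3-dipolar cycloaddition of a carbonyl oxide to an alkene, 97 steps: -52.6 kcal/mol, 21%; this step's class, 234 steps: -32.0 kcal/mol, 33%; a [2+2] cycloreversion of a beta-lactam to an alkene and an isocyanate, 36 steps: +13.8 kcal/mol, 66%. Eight of ten or more of the steps of this step's class keep within 2 points of its median; allow for as much on a next step of the class; less far the more downhill that next step is.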